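Two bonds have to be made in `O=c1o[cH:8][cH:3][cH:6][cH:9]1.CO/[CH:5]=[CH:2]\C>>CO[C@H:5]1[C@@H:9]2C(=O)O[C@@H:8]([CH:3]=[CH:6]2)[C@H:2]1C`: C9-C5 and C8-C2. Neither exists in the starting molecules, and the drawing shows no bond that has to break outright.

What happens to the other bonds among these six carbons? C5-C2 drops to a single bond. C9-C6 and C3-C8 each drop to a single bond as well, and C6-C3 rises to a double bond. The atoms C8, C3, C6 and C9 are the four ring carbons of `O=c1cccco1` that carry hydrogen, and C5 and C2 are the two alkene carbons of `C/C=C\OC`.

Which substituents end up where? In the alkene, C5 carries the methoxy group and C2 the methyl group. In the ring, C8 is bonded to the ring oxygen and C9 to the carbonyl carbon. So the carbon with the methoxy group becomes a neighbour of C9, and the carbon with the methyl group becomes a neighbour of C8. In the product, `CO[C@@H:5]1[C@H:2](C)[C@@H:8]2[CH:3]=[CH:6][C@H:9]1C(=O)O2`, the carbonyl carbon and the ring oxygen stay bonded to each other and span C9 and C8.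

What class of step is this?

As drawn, from left to right, this step is a Diels-Alder reaction of a 2-pyrone with an alkene.

How high is the climb to the saddle point? One saddle point can be quoted with several numbers, so the convention comes ahead of the value. What follows is electronic energy at ωB97M-V/def2-TZVP on geometries from B3LYP-D3(BJ)/def2-SVP in the gas phase wherever nothing else is named, with each barrier counted from the separated molecules. The calculation gives this step an 18.1 kcal/mol barrier in electronic energy above the separated molecules at ωB97M-V/def2-TZVP//B3LYP-D3(BJ)/def2-SVP in the gas phase.

Does that number stay put when only the level of theory changes? The structures can be held fixed while the energy alone is worked out anew.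

On the geometries optimised at B3LYP-D3(BJ)/def2-SVP, the saddle point's and those of the minima on both sides, the barrier in electronic energy above the separated molecules in the gas phase comes to 13.5 kcal/mol at B3LYP-D3(BJ)/def2-SVP, 14.5 kcal/mol at M06-2X/6-31G(d), 17.8 kcal/mol at M06-2X/def2-TZVP, 13.8 kcal/mol at PBE0-D3(BJ)/def2-TZVP and 18.1 kcal/mol at ωB97M-V/def2-TZVP.

How does each level stand against the one that supplied the geometries? Take them in turn. Going from B3LYP-D3(BJ)/def2-SVP to M06-2X/6-31G(d)//B3LYP-D3(BJ)/def2-SVP, in electronic energy in the gas phase, moves the barrier, counted from the separated molecules, by 1.0 kcal/mol, which counts as about the same. Then, going from B3LYP-D3(BJ)/def2-SVP to M06-2X/def2-TZVP//B3LYP-D3(BJ)/def2-SVP, in electronic energy in the gas phase, raises the barrier, counted from the separated molecules, by 4.3 kcal/mol. Then, going from B3LYP-D3(BJ)/def2-SVP to PBE0-D3(BJ)/def2-TZVP//B3LYP-D3(BJ)/def2-SVP, in electronic energy in the gas phase, moves the barrier, counted from the separated molecules, by 0.3 kcal/mol, which counts as about the same.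

Where does the step lead once both new bonds stand?

The step has a reaction energy of -21.8 kcal/mol in electronic energy between the minima at the two ends of the path at ωB97M-V/def2-TZVP//B3LYP-D3(BJ)/def2-SVP in the gas phase. The calculation also shows a reaction energy of -14.7 kcal/mol in electronic energy between the minima at the two ends of the path at B3LYP-D3(BJ)/def2-SVP in the gas phase.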